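Question: how high is the barrier of the step `c1ccc(S[C:4]([CH:5]=[CH2:9])=[CH2:1])cc1.CC(=O)[C:3]#[CH:8]>>CC(=O)[C:3]1=[CH:8][CH2:1][C:4](Sc2ccccc2)=[CH:5][CH2:9]1`, and how far does that number differ from one level of theory to another?

The ring of atoms in which the bonds change has six members at the saddle point: C1, C4, C5 and C9 come from the diene `[CH2:9]=[CH:5][C:4](=[CH2:1])Sc1ccccc1`, and C3 and C8 come from the alkyne `[CH:8]#[C:3]C(C)=O`. In the diene, C1 and C9 are the two methylene ends, C4 carries the sulfur atom with its phenyl ring, and C5 carries one hydrogen. In the alkyne, C3 carries the acetyl group and C8 carries the terminal hydrogen. Two bonds form: C9-C3 closes at one end of the diene, and C1-C8 closes at the other. Meanwhile C4-C1 drops to a single bond, C9-C5 drops to a single bond, C5-C4 rises to a double bond, and C3-C8 drops to a double bond. The product `CC(=O)[C:3]1=[CH:8][CH2:1][C:4](Sc2ccccc2)=[CH:5][CH2:9]1` is a six-membered carbon ring with two double bonds in it, the sulfur atom still on C4 and the acetyl group still on C3.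

The step drawn here, read from left to right, is a Diels-Alder reaction with an alkyne as the dienophile. Turning an acyl group about its bond to the alkyne carbon can give more than one saddle point, and only one of them is given here, so its barrier is not shown to be the lowest; in a check of twelve reactions of ester and ketone alkynes (b3lyp-d3bj with def2-svp, three starts each, one group turned) two or three were found, the next about as high as the lowest on ten.

The saddle point and the minima on both sides were optimised at B3LYP-D3(BJ)/def2-SVP, and every other level here is a single point on those structures. Two questions remain open. How high is the barrier at the level of the optimisation? And what do the three single points give?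

What follows is electronic energy at B3LYP-D3(BJ)/def2-SVP in the gas phase, with each barrier counted from the separated molecules, wherever nothing else is named. The optimised structures carry a 7.2 kcal/mol barrier at B3LYP-D3(BJ)/def2-SVP in the gas phase, in electronic energy, above the separated molecules. The opening single point comes to a 14.6 kcal/mol barrier at ωB97X-D/6-311+G(d,p)//B3LYP-D3(BJ)/def2-SVP in the gas phase, in electronic energy, above the separated molecules. The second single point, with the same functional and another basis set, comes to a 15.6 kcal/mol barrier at ωB97X-D/def2-TZVP//B3LYP-D3(BJ)/def2-SVP in the gas phase, in electronic energy, above the separated molecules. The third, with that basis set and another functional, comes to a 16.2 kcal/mol barrier at ωB97M-V/def2-TZVP//B3LYP-D3(BJ)/def2-SVP in the gas phase, in electronic energy, above the separated molecules.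

Now the reaction energies, from the two reactants to the product, taken in the same order. The optimised minima carry a reaction energy of -72.3 kcal/mol at B3LYP-D3(BJ)/def2-SVP in the gas phase, in electronic energy, between the separate, relaxed molecules of the two sides. The opening single point comes to a reaction energy of -71.0 kcal/mol at ωB97X-D/6-311+G(d,p)//B3LYP-D3(BJ)/def2-SVP in the gas phase, in electronic energy, between the separate, relaxed molecules of the two sides. The second stands at a reaction energy of -70.1 kcal/mol at ωB97X-D/def2-TZVP//B3LYP-D3(BJ)/def2-SVP in the gas phase, in electronic energy, between the separate, relaxed molecules of the two sides. The third stands at a reaction energy of -68.8 kcal/mol at ωB97M-V/def2-TZVP//B3LYP-D3(BJ)/def2-SVP in the gas phase, in electronic energy, between the separate, relaxed molecules of the two sides.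

What separates each single-point barrier from that of the optimisation level? For the opening single point, going from B3LYP-D3(BJ)/def2-SVP to ωB97X-D/6-311+G(d,p)//B3LYP-D3(BJ)/def2-SVP, in electronic energy in the gas phase, raises the barrier, counted from the separated molecules, by 7.4 kcal/mol. For the second, going from B3LYP-D3(BJ)/def2-SVP to ωB97X-D/def2-TZVP//B3LYP-D3(BJ)/def2-SVP, in electronic energy in the gas phase, raises the barrier, counted from the separated molecules, by 8.4 kcal/mol. For the third, going from B3LYP-D3(BJ)/def2-SVP to ωB97M-V/def2-TZVP//B3LYP-D3(BJ)/def2-SVP, in electronic energy in the gas phase, raises the barrier, counted from the separated molecules, by 9.0 kcal/mol.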